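`C[N+:4](C)([O-:8])[CH2:1]/[CH:9]=[CH:5]/C1CC1>>C[N:4](C)[O:8][C@@H:5](C1CC1)[CH:9]=[CH2:1]`

`COC/[CH:5]=[CH:9]/[CH2:1][N+:4](C)(C)[O-:8]>>COC[C@@H:5]([CH:9]=[CH2:1])[O:8][N:4](C)C`

Read from left to right, both reactions drawn here are of one class: each is a [2,3]-Meisenheimer rearrangement of an allylic amine oxide.

The single change between the two structures is the group on C5. In the cyclopropyl member that group is a three-membered carbon ring, bonded through one of its ring carbons. In the methoxymethyl member it is a methylene carbon bearing a methoxy group. The remaining atoms are common to both drawings. Each reactant is an amine oxide: N4 carries the formal positive charge and is bonded to two methyl groups, to O8, which carries the formal negative charge, and to the allylic methylene carbon C1. C1 is bonded to C9, and C9 is joined to C5 by a double bond. In both reactions the C5-O8 bond forms and the C1-N4 bond breaks, while the C5-C9 bond drops to a single bond and the C9-C1 bond rises to a double bond. The varied group thus stands directly on a reacting atom, one that gains a bond to oxygen. Each product is a neutral hydroxylamine ether in which N4 keeps its two methyl groups and is bonded to O8. C5 is a stereocentre in each product, bearing O8, the varied group, a hydrogen and the vinyl group formed by C9 and C1.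

Every barrier below is an electronic energy in the gas phase; the energies at both levels rest on the geometries optimised at B3LYP-D3(BJ)/def2-SVP; no lower barrier is named where the two lie within 1.0 kcal/mol; either member's barrier starts from the reactant at its lowest located minimum.

At B3LYP/def2-SVP the barrier is 10.7 kcal/mol for the cyclopropyl member and 9.6 kcal/mol for the methoxymethyl member; the gap is 1.1 kcal/mol, and the lower barrier is the methoxymethyl member's.

The cyclopropyl member comes to a barrier of 9.9 kcal/mol at B3LYP-D3(BJ)/def2-SVP, the methoxymethyl member to one of 9.0 kcal/mol; at 0.9 kcal/mol apart the two are too close to call.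

Going from B3LYP/def2-SVP to B3LYP-D3(BJ)/def2-SVP, the barrier of the cyclopropyl member moves by -0.8 kcal/mol, that of the methoxymethyl member by -0.6 kcal/mol; with its sign, as the methoxymethyl member's barrier less the cyclopropyl member's, the gap reads -1.1 kcal/mol and then -0.9 kcal/mol: a move of 0.2 kcal/mol.

For the 196 pairs counted in this class, which 103 reactions make up, a barrier's move has a median size of 0.6 kcal/mol, a gap's move one of 0.4 kcal/mol, and eight of ten gaps move by no more than 0.7 kcal/mol; where the gap is called at B3LYP/def2-SVP, in 123 pairs, the order holds at B3LYP-D3(BJ)/def2-SVP in 101, turns in none and is too close to call in 22; the class's count takes in this pair too.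

Turning to a further pair of the class, the gap at B3LYP-D3(BJ)/def2-SVP is estimated as the gap at B3LYP/def2-SVP, plus or minus 0.7 kcal/mol in eight cases of ten; the barriers themselves move somewhat further: 0.6 kcal/mol in the median against 0.4 kcal/mol, less than twice as far; the 0.7 kcal/mol comes from the spread of the gaps' moves and says nothing of the error of either level.

This pair's gap moves by 0.2 kcal/mol, within the allowance of 0.7 kcal/mol; and the order that is called at B3LYP/def2-SVP cannot be called at B3LYP-D3(BJ)/def2-SVP.

How often such an estimate holds was counted on some computed cases of the class; for further cases it may hold less often.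

Outside that comparison, on the same geometries, the more reliable ωB97M-V/def2-TZVP gives barriers of 20.1 kcal/mol for the cyclopropyl member and 19.6 kcal/mol for the methoxymethyl member.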